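`CS[C:5](=[S:6])[O:8][C@H:1](CCCOC(C)=O)[CH3:9]>>CS[C:5]([SH:6])=[O:8].CC(=O)OCCC[CH:1]=[CH2:9]`

`CS[C:5](=[S:6])[O:8][C@@H:1](CCc1ccco1)[CH3:9]>>CS[C:5]([SH:6])=[O:8].c1coc(CC[CH:1]=[CH2:9])c1`

The pair shown is made of two reactions of a single class: each time, from left to right as drawn, a Chugaev elimination.

Same in both the acetoxymethyl member and the 2-furyl member: one molecule on the left-hand side, two on the right-hand side, and the same reacting atoms. On the left, C5 is double-bonded to S6, carries a methylsulfanyl group and is joined through O8 to C1; C1 bears the methyl carbon C9, and H9 is one of the hydrogens on C9. On the right, one product is common to both: C5 bears the methylsulfanyl group, O8 as a carbonyl oxygen and S6 as a thiol sulfur carrying the former H9. The other product is a terminal alkene, with C1 and C9 as its alkene carbons. H9-S6 forms. H9-C9 breaks, and C1-O8 breaks. C9-C1 rises to a double bond, O8-C5 rises to a double bond, and C5-S6 drops to a single bond. The changed group caps the chain on C1: the acetoxymethyl group in the acetoxymethyl member, the 2-furyl group in the 2-furyl member. On each side it sits on no atom whose bonds change and next to none: two methylene groups lie between it and C1, and on the right it stands in the alkene.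

A difference of 1.0 kcal/mol or less is too close to call; above that, the lower reaction energy is the more negative or less positive one; right-hand side less left-hand side, taken between the separate, relaxed molecules of the two sides: that is either member's reaction energy; reactants and products keep the structures optimised at B3LYP-D3(BJ)/def2-SVP, where their harmonic frequencies are computed as well; the four reaction energies are computed at B3LYP-D3(BJ)/def2-SVP for the gas phase; each free energy is that of ideal gases at 1 atm and 298.15 K; two product molecules have more free motion than the one reactant had, and only the free energy counts that gain of entropy.

The acetoxymethyl member has a reaction energy of 21.1 kcal/mol in electronic energy, the 2-furyl member one of 20.0 kcal/mol; the two differ by 1.1 kcal/mol, with the 2-furyl member the lower.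

Taken in free energy, the reaction energy is 1.9 kcal/mol in the acetoxymethyl member's case and 1.0 kcal/mol in the 2-furyl member's: too close to call, the difference being 0.9 kcal/mol.

On paper, the 2-furyl member's reaction forwards and the acetoxymethyl member's backwards add up to an exchange, whose energy is the 2-furyl member's reaction energy less the acetoxymethyl member's.

From electronic energy to free energy, -19.2 kcal/mol is the shift of the acetoxymethyl member's reaction energy and -19.0 kcal/mol that of the 2-furyl member's: the difference goes from -1.1 kcal/mol to -0.9 kcal/mol, a change of 0.2 kcal/mol.

For this class the count runs over 124 pairs, which draw on 141 reactions: the median shift of a reaction energy is 18.4 kcal/mol in size, the median change of a difference 0.6 kcal/mol; eight in ten differences change by 1.0 kcal/mol or less; for the 96 pairs that can be ranked in electronic energy, the ranking in free energy is the same in 85, reversed in none and too close to call in 11; the pairs counted for the class include this pair.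

If a further pair from the class is to be judged, carry the difference in electronic energy over unchanged; eight times out of ten the difference in free energy lies within 1.0 kcal/mol of that; the lower member stays the lower in 85 of 96 pairs that can be ranked; a difference changes by 0.6 kcal/mol in the median, a reaction energy on its own shifts by 18.4 kcal/mol: at least twice as much; the accuracy of the harmonic treatment is not what these counts test.

This pair's own difference changes by 0.2 kcal/mol between the two settings, within the rule's 1.0 kcal/mol; the ranking that can be given in electronic energy, with the 2-furyl member lower, is too close to call in free energy.

How often such an estimate holds was counted on some computed cases of the class; for further cases it may hold less often.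

On the same geometries the more reliable ωB97M-V/def2-TZVP gives electronic reaction energies of +17.4 kcal/mol for the acetoxymethyl member and +16.7 kcal/mol for the 2-furyl member. In free energy that makes -2.3 kcal/mol for the 2-furyl member, which is downhill, not uphill.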